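`CO[c:1]1[cH:5][cH:3]o[cH:4]1.Fc1c(F)c(F)c(C[CH:2]=[O:8])c(F)c1F`

A methoxy group sits on C1 of the furan ring. C1 is bonded to C4, one of the two ring carbons beside the ring oxygen; the other such carbon is C3, which carries a hydrogen and is bonded to C5. In the partner, the aldehyde carbon C2 bears O8 and a methylene group, and that methylene leads to a benzene ring with five fluorine atoms.

What do these two molecules make? The step as drawn is `CO[c:1]1[cH:5][cH:3]o[cH:4]1.Fc1c(F)c(F)c(C[CH:2]=[O:8])c(F)c1F>>CO[C:1]1=[CH:5][C@H:3]2O[C@@H:4]1[C@@H:2](Cc1c(F)c(F)c(F)c(F)c1F)[O:8]2`. As drawn, from left to right, this step is a hetero-Diels-Alder reaction of a diene with a heterodienophile. Two bonds form, C4-C2 and C3-O8. C2-O8 drops to a single bond, C1-C5 rises to a double bond, and C4-C1 and C5-C3 drop to single bonds. The transition state is endo, and its reacting atoms form a ring of six atoms.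

What should this cost? The forecaster reasoned that the fluorinated arm would make the carbonyl a little more electrophilic. It reasoned that an aldehyde without acid activation would stay a sluggish partner. The forecaster thought that disturbing the furan ring should cost energy at the transition state.

And the balance of the whole step? The forecaster argued that two new single bonds would be set against a lost carbon-oxygen pi bond and the lost stabilisation of the furan ring. It expected these losses to cancel much of the gain. It expected the bicyclic frame to add a further cost. It concluded that the step should still run downhill.

How high is the barrier? What follows is electronic energy at ωB97M-V/def2-TZVP on geometries from B3LYP-D3(BJ)/def2-SVP in the gas phase, with each barrier counted from the separated molecules, wherever nothing else is named. For this saddle point the calculation arrives at a barrier of 17.6 kcal/mol at ωB97M-V/def2-TZVP//B3LYP-D3(BJ)/def2-SVP in the gas phase, in electronic energy, above the separated molecules. The blind forecast of 27.0 kcal/mol for the barrier in electronic energy above the separated molecules at ωB97M-V/def2-TZVP//B3LYP-D3(BJ)/def2-SVP in the gas phase lies 9.4 kcal/mol over the calculated value.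

What does a change in the kind of energy do to that number? With zero-point energy, the barrier, counted from the separated molecules, rises by 2.1 kcal/mol when electronic energy with zero-point energy takes the place of electronic energy at B3LYP-D3(BJ)/def2-SVP in the gas phase. With enthalpy, the barrier, counted from the separated molecules, rises by 1.3 kcal/mol when enthalpy takes the place of electronic energy at B3LYP-D3(BJ)/def2-SVP in the gas phase. Next, the barrier, counted from the separated molecules, rises by 16.6 kcal/mol when free energy (harmonic, 1 atm) takes the place of electronic energy at B3LYP-D3(BJ)/def2-SVP in the gas phase. The low modes after Grimme lead to a barrier of 34.8 kcal/mol at ωB97M-V/def2-TZVP//B3LYP-D3(BJ)/def2-SVP in the gas phase, in free energy (low modes after Grimme, 1 atm), above the separated molecules.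

The standard state of a free energy for dissolved molecules is the reference concentration at which each species is counted, given as a molarity in place of a pressure. On that footing, the barrier, counted from the separated molecules, rises by 14.7 kcal/mol when free energy (harmonic, 1 M) takes the place of electronic energy at B3LYP-D3(BJ)/def2-SVP in the gas phase. For the low modes after Grimme, the barrier, counted from the separated molecules, rises by 15.3 kcal/mol when free energy (low modes after Grimme, 1 M) takes the place of electronic energy at B3LYP-D3(BJ)/def2-SVP in the gas phase.

What happens when the geometries stay and the method changes? Level after level on the same structures (the saddle point and the minima on both sides, from B3LYP-D3(BJ)/def2-SVP), the barrier in electronic energy above the separated molecules in the gas phase reads 14.7 kcal/mol at B3LYP-D3(BJ)/def2-SVP, 13.0 kcal/mol at B3LYP-D3(BJ)/6-31G(d), 19.3 kcal/mol at B3LYP-D3(BJ)/def2-TZVP, 15.1 kcal/mol at PBE0-D3(BJ)/def2-TZVP and 17.6 kcal/mol at ωB97M-V/def2-TZVP.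

Where does the step lead? The step closes with a reaction energy of -6.0 kcal/mol at ωB97M-V/def2-TZVP//B3LYP-D3(BJ)/def2-SVP in the gas phase, in electronic energy, between the separate, relaxed molecules of the two sides. The blind forecast of -8.0 kcal/mol for the reaction energy in electronic energy between the separate, relaxed molecules of the two sides at ωB97M-V/def2-TZVP//B3LYP-D3(BJ)/def2-SVP in the gas phase lies 2.0 kcal/mol under the calculated value and counts as a hit. The path spans a reaction energy of -0.6 kcal/mol at ωB97M-V/def2-TZVP//B3LYP-D3(BJ)/def2-SVP in the gas phase, in electronic energy, between the minima at the two ends of the path.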